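Groups at the reacting atoms, straight from the drawing `FC(F)(F)[C:1]#[N+:3][N-:7]c1ccccc1.C[CH:5]=[O:2]>>C[C@@H:5]1[N:7](c2ccccc2)[N:3]=[C:1](C(F)(F)F)[O:2]1`: a trifluoromethyl group on C1, a phenyl ring on N7, and a methyl group and a hydrogen on C5.

As drawn, from left to right, this step is a 1,3-dipolar cycloaddition of a nitrile imine to a carbonyl group.

The nitrile imine is the chain C1, N3, N7, drawn with a triple bond C1-N3, a single bond N3-N7, a formal positive charge on N3 and a formal negative charge on N7. The other molecule is acetaldehyde, uncharged as drawn, with its double bond O2-C5. Two bonds form: C1-O2 joins the carbon end of the chain to the carbonyl oxygen, and N7-C5 joins the nitrogen end to the carbonyl carbon. O2-C5 drops to a single bond. C1-N3 is drawn as a triple bond in the nitrile imine and as a double bond in the product. What is new in the product is an uncharged five-membered ring: O2 now bridges C1 and C5, and N7 now carries C5 as its third substituent. C5 is a stereocentre, drawn as one enantiomer.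

The geometries come from B3LYP-D3(BJ)/def2-SVP; the barriers, electronic energies in the gas phase, count from the separated molecules.

Between B3LYP/def2-SVP and B3LYP-D3(BJ)/def2-SVP this step's barrier moves by -6.0 kcal/mol: from 9.5 kcal/mol to 3.5 kcal/mol.

For that change the class's median is -6.5 kcal/mol over 46 steps computed alike; eight of ten lie between -8.0 kcal/mol and -4.6 kcal/mol; this step lies inside that span.

For a next step computed alike expect the barrier at B3LYP-D3(BJ)/def2-SVP within 1.9 kcal/mol of its barrier at B3LYP/def2-SVP plus the class's median: of the steps counted, eight of ten or more bear that out.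

Taken as it is, this step's barrier at B3LYP/def2-SVP misses the one at B3LYP-D3(BJ)/def2-SVP by 6.0 kcal/mol; with the median added the sum reads 3.0 kcal/mol and misses by 0.5 kcal/mol: within the allowance.

This step belongs to the 46 steps counted.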